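Let us start with what is drawn. The reactant `[H]/[N:6]=[C:8](\O)[C:3](=C)[C:1]#N` has C3 at its centre. C3 carries a methylene end by a double bond, the cyano carbon C1, and C8. C8 in turn bears a hydroxyl group and is doubly bonded to the imine nitrogen N6, which holds one hydrogen. In the product `C=[C:3]=[C:8](O)[NH:6][C:1]#N` the cyano group sits on N6, and C3 stands in the middle of two cumulated double bonds.

What has to happen, then? C3-C1 breaks and N6-C1 forms. C8-C3 rises to a double bond, and C8-N6 drops to a single bond. The cyano group walks from carbon to nitrogen across C8. At the saddle point the reacting atoms C1, C3, C8 and N6 form a ring of four atoms.

We now ask how high the climb to that ring is, and what it means to quote one figure for it. Before any energy goes on the board, the convention: what follows is electronic energy at B3LYP-D3(BJ)/def2-SVP in the gas phase wherever nothing else is named, with each barrier counted from the minimum at the reactant end of the path. The saddle point and the minima on both sides were optimised at that level, and every other level is a single point on those geometries.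

For the geometry's own level we write down a barrier of 74.3 kcal/mol in electronic energy above the minimum at the reactant end of the path at B3LYP-D3(BJ)/def2-SVP in the gas phase. Between the two ends of the path we note a reaction energy of 34.4 kcal/mol in electronic energy between the minima at the two ends of the path at B3LYP-D3(BJ)/def2-SVP in the gas phase.

What do we get with the same basis set when the dispersion term is left off? The answer on the board is a barrier of 74.0 kcal/mol in electronic energy above the minimum at the reactant end of the path at B3LYP/def2-SVP//B3LYP-D3(BJ)/def2-SVP in the gas phase. As for the shift, going from B3LYP-D3(BJ)/def2-SVP to B3LYP/def2-SVP//B3LYP-D3(BJ)/def2-SVP, in electronic energy in the gas phase, moves the barrier, counted from the minimum at the reactant end of the path, by 0.3 kcal/mol, which counts as about the same.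

Now we turn to the two levels with the other basis set. For the one we find a barrier of 79.9 kcal/mol in electronic energy above the minimum at the reactant end of the path at M06-2X/def2-TZVP//B3LYP-D3(BJ)/def2-SVP in the gas phase. Set against our starting level, going from B3LYP-D3(BJ)/def2-SVP to M06-2X/def2-TZVP//B3LYP-D3(BJ)/def2-SVP, in electronic energy in the gas phase, raises the barrier, counted from the minimum at the reactant end of the path, by 5.6 kcal/mol. Its value for the two ends is a reaction energy of 33.8 kcal/mol in electronic energy between the minima at the two ends of the path at M06-2X/def2-TZVP//B3LYP-D3(BJ)/def2-SVP in the gas phase.

And the remaining level? Here the computed value is a barrier of 79.7 kcal/mol in electronic energy above the minimum at the reactant end of the path at ωB97M-V/def2-TZVP//B3LYP-D3(BJ)/def2-SVP in the gas phase, and beside it we put a reaction energy of 35.6 kcal/mol in electronic energy between the minima at the two ends of the path at ωB97M-V/def2-TZVP//B3LYP-D3(BJ)/def2-SVP in the gas phase. For the shift, going from B3LYP-D3(BJ)/def2-SVP to ωB97M-V/def2-TZVP//B3LYP-D3(BJ)/def2-SVP, in electronic energy in the gas phase, raises the barrier, counted from the minimum at the reactant end of the path, by 5.4 kcal/mol.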